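Question: for the ring closure between `COc1ccc([CH:6]=[N+:3]=[N-:1])cc1` and `[CH:5]#[C:8]Cl`, how high is the barrier, and how much does the number depend on the level at which it is evaluated?

Answer. Two bonds have to be made: C6-C8 forms and N1-C5 forms. None has to be cut outright. The labelled equation is `COc1ccc([CH:6]=[N+:3]=[N-:1])cc1.Cl[C:8]#[CH:5]>>COc1ccc([C@H:6]2[N:3]=[N:1][CH:5]=[C:8]2Cl)cc1`. In the diazo compound `COc1ccc([CH:6]=[N+:3]=[N-:1])cc1`, C6 carries the methoxyphenyl ring and one hydrogen, N3 is the middle nitrogen with the formal positive charge, and N1 is the terminal nitrogen with the formal negative charge. In the alkyne `Cl[C:8]#[CH:5]`, C8 bears the chlorine and C5 bears the hydrogen. The carbon end of the diazo unit therefore meets the chlorinated carbon, and the terminal nitrogen meets the unsubstituted one. As drawn, C6-N3 drops to a single bond, and the triple bond of the alkyne becomes the ring double bond of `COc1ccc([C@H:6]2[N:3]=[N:1][CH:5]=[C:8]2Cl)cc1`, with both formal charges gone. At the saddle point the reacting atoms C6, N3, N1, C5 and C8 form a ring of five atoms.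

What does it cost to reach that saddle point, and what is set free afterwards? For the convention, the level is B3LYP-D3(BJ)/def2-SVP in the gas phase and the energies are given in electronic energy, unless something else is named; a barrier is counted from the separated molecules. The saddle point and the minima on both sides were optimised at this level, and every other level named below is a single point on those structures. On its own structures the calculation finds a barrier in electronic energy above the separated molecules at B3LYP-D3(BJ)/def2-SVP in the gas phase that comes to 10.9 kcal/mol. For the whole step it yields a -55.2 kcal/mol reaction energy in electronic energy between the separate, relaxed molecules of the two sides at B3LYP-D3(BJ)/def2-SVP in the gas phase.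

Which numbers come out elsewhere? Begin with the same family of levels. One single point gives a barrier in electronic energy above the separated molecules at B3LYP/6-31G(d)//B3LYP-D3(BJ)/def2-SVP in the gas phase that comes to 16.3 kcal/mol; in electronic energy in the gas phase, the change from B3LYP-D3(BJ)/def2-SVP to B3LYP/6-31G(d)//B3LYP-D3(BJ)/def2-SVP raises the barrier, counted from the separated molecules, by 5.4 kcal/mol. Next stands a barrier in electronic energy above the separated molecules at B3LYP-D3(BJ)/def2-TZVP//B3LYP-D3(BJ)/def2-SVP in the gas phase that comes to 13.1 kcal/mol; in electronic energy in the gas phase, the change from B3LYP-D3(BJ)/def2-SVP to B3LYP-D3(BJ)/def2-TZVP//B3LYP-D3(BJ)/def2-SVP raises the barrier, counted from the separated molecules, by 2.2 kcal/mol. The reaction energy belonging to it is a -50.7 kcal/mol reaction energy in electronic energy between the separate, relaxed molecules of the two sides at B3LYP-D3(BJ)/def2-TZVP//B3LYP-D3(BJ)/def2-SVP in the gas phase.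

Now the two levels of the second family. With the first of them, in electronic energy in the gas phase, the change from B3LYP-D3(BJ)/def2-SVP to PBE0-D3(BJ)/def2-SVP//B3LYP-D3(BJ)/def2-SVP moves the barrier, counted from the separated molecules, by 0.3 kcal/mol, which counts as about the same. With the second, in electronic energy in the gas phase, the change from B3LYP-D3(BJ)/def2-SVP to PBE0-D3(BJ)/def2-TZVP//B3LYP-D3(BJ)/def2-SVP raises the barrier, counted from the separated molecules, by 1.7 kcal/mol.

One level remains. Its single point puts the saddle point at a barrier in electronic energy above the separated molecules at M06-2X/def2-TZVP//B3LYP-D3(BJ)/def2-SVP in the gas phase that comes to 16.6 kcal/mol. Set against the starting value, in electronic energy in the gas phase, the change from B3LYP-D3(BJ)/def2-SVP to M06-2X/def2-TZVP//B3LYP-D3(BJ)/def2-SVP raises the barrier, counted from the separated molecules, by 5.7 kcal/mol.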